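How high is the barrier when this ring loses carbon dioxide, and what exactly does that number count?

Let us take it slowly, beginning with the drawing: `C[C@@H:6]1[O:8][C:2](=O)[CH2:7][CH:9]=[C:1]1Cc1ccccc1>>C/[CH:6]=[C:1](/Cc1ccccc1)[CH:9]=[CH2:7].O=[C:2]=[O:8]`. The ring on the left has six atoms. C6 carries a methyl group and is bonded to the ring oxygen O8 and to C1. C1 carries the benzyl group and stands in a double bond to C9. C2 is the carbonyl carbon, set between O8 and the methylene carbon C7. The bonds C7-C2 and C6-O8 break, and the two molecules on the right are a diene and carbon dioxide. C7-C9 and C1-C6 each rise to a double bond, while C9-C1 drops to a single bond. As drawn, from left to right, this step is a retro-hetero-Diels-Alder loss of carbon dioxide from a 3,6-dihydro-2-pyranone to a diene.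

Before any energy appears, consider what a forecaster made of these structures alone. The forecaster pictured one single pericyclic event. The forecaster reasoned that such decarboxylations need vigorous heating, and it inferred its barrier from that. The conjugated diene taking shape should lower the transition state somewhat. The forecaster argued that carbon dioxide was an exceptionally stable fragment. It expected the new carbon-oxygen pi bond and the diene conjugation to recover much of the cost of the two lost sigma bonds, and it concluded that the electronic balance should be downhill.

Now to the number itself. Barriers are counted from the reactant at its lowest located minimum; unless something else is named they are given in electronic energy, in the gas phase, at ωB97M-V/def2-TZVP//B3LYP-D3(BJ)/def2-SVP. On that count, the calculation finds a barrier of 51.0 kcal/mol in electronic energy above the reactant at its lowest located minimum at ωB97M-V/def2-TZVP//B3LYP-D3(BJ)/def2-SVP in the gas phase. The blind forecast of 39.0 kcal/mol for the barrier in electronic energy above the reactant at its lowest located minimum at ωB97M-V/def2-TZVP//B3LYP-D3(BJ)/def2-SVP in the gas phase was 12.0 kcal/mol too low.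

A second starting point exists: the minimum at the reactant end of the path. From there the climb comes out as a barrier of 50.9 kcal/mol in electronic energy above the minimum at the reactant end of the path at ωB97M-V/def2-TZVP//B3LYP-D3(BJ)/def2-SVP in the gas phase.

Next, keep those structures and change only the method that evaluates their energies. With the saddle point and the minima on both sides kept as optimised at B3LYP-D3(BJ)/def2-SVP, the barrier in electronic energy above the reactant at its lowest located minimum in the gas phase comes to 44.2 kcal/mol at B3LYP-D3(BJ)/def2-SVP, 44.1 kcal/mol at B3LYP/6-31G(d), 49.8 kcal/mol at PBE0-D3(BJ)/def2-SVP, 52.6 kcal/mol at ωB97X-D/def2-SVP and 51.0 kcal/mol at ωB97M-V/def2-TZVP. Now compare these one at a time with the level that made the geometries. Set against B3LYP-D3(BJ)/def2-SVP, B3LYP/6-31G(d)//B3LYP-D3(BJ)/def2-SVP moves the barrier, counted from the reactant at its lowest located minimum, by 0.1 kcal/mol, which counts as about the same, both in electronic energy in the gas phase. Then, set against B3LYP-D3(BJ)/def2-SVP, PBE0-D3(BJ)/def2-SVP//B3LYP-D3(BJ)/def2-SVP raises the barrier, counted from the reactant at its lowest located minimum, by 5.6 kcal/mol, both in electronic energy in the gas phase. Next in the row, set against B3LYP-D3(BJ)/def2-SVP, ωB97X-D/def2-SVP//B3LYP-D3(BJ)/def2-SVP raises the barrier, counted from the reactant at its lowest located minimum, by 8.5 kcal/mol, both in electronic energy in the gas phase.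

One last set of shifts remains. Going from the gas phase to a conductor-like polarizable continuum model of acetonitrile at B3LYP-D3(BJ)/def2-SVP, in electronic energy, lowers the barrier, counted from the reactant at its lowest located minimum, by 2.7 kcal/mol, and going from the gas phase to the SMD (solvation model based on density) continuum model of acetonitrile at B3LYP-D3(BJ)/def2-SVP, in electronic energy, lowers the barrier, counted from the reactant at its lowest located minimum, by 2.3 kcal/mol. Going from the gas phase to a conductor-like polarizable continuum model of toluene at B3LYP-D3(BJ)/def2-SVP, in electronic energy, lowers the barrier, counted from the reactant at its lowest located minimum, by 1.3 kcal/mol, while going from the gas phase to the SMD (solvation model based on density) continuum model of toluene at B3LYP-D3(BJ)/def2-SVP, in electronic energy, moves the barrier, counted from the reactant at its lowest located minimum, by 0.9 kcal/mol, which counts as about the same.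

That leaves the question of where the step leads. The path closes on a reaction energy in electronic energy between the minima at the two ends of the path at B3LYP-D3(BJ)/def2-SVP in the gas phase that comes to 1.3 kcal/mol. It also carries a reaction energy in electronic energy between the minima at the two ends of the path at ωB97M-V/def2-TZVP//B3LYP-D3(BJ)/def2-SVP in the gas phase that comes to 3.0 kcal/mol. The two sides stand at a reaction energy in electronic energy between the separate, relaxed molecules of the two sides at ωB97M-V/def2-TZVP//B3LYP-D3(BJ)/def2-SVP in the gas phase that comes to 5.7 kcal/mol. The blind forecast of -8.0 kcal/mol for the reaction energy in electronic energy between the separate, relaxed molecules of the two sides at ωB97M-V/def2-TZVP//B3LYP-D3(BJ)/def2-SVP in the gas phase was 13.7 kcal/mol too low.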